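At the reactant end of the path, before any bond has started to change, the molecule is `C[Si](C)(C)C[C@@:9]1(F)[CH:6]=[CH:2][C:4]1=O`. The other end of the path is the open chain `C[Si](C)(C)C/[C:9](F)=[CH:6]/[CH:2]=[C:4]=O`, built from the same atoms. The step drawn here, read from left to right, is an electrocyclic ring opening of a cyclobutenone to a vinylketene.

What does the ring consist of? Four carbon atoms make it up, and going round it they run C4, C2, C6, C9 and back to C4. C4 is the carbonyl carbon: it carries a doubly bonded oxygen and no hydrogen. C2 and C6 are the two carbons of the ring double bond, and each carries one hydrogen. C9 is the ring carbon with four single bonds, and it carries no hydrogen at all.

What sits on C9? Two groups do: a fluorine atom and a trimethylsilylmethyl group. The group is attached through its methylene end, so the silicon stands one atom away from C9. C9 is a stereocentre as drawn. In the open chain it has three neighbours and a double bond, and the stereocentre is gone.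

Which bonds change between the two drawings? C4-C9 breaks, and that is the one bond lost between two atoms; no new link between atoms forms. The other three changes are changes of order along the same carbon skeleton. C6-C9 rises to a double bond. C2-C6 drops to a single bond. C4-C2 rises to a double bond.

What becomes of each reacting atom? C4 keeps its oxygen and now stands between two double bonds, one to C2 and one to the oxygen: this is the ketene end of the chain. C2 and C6 keep their hydrogens. C9 keeps its fluorine atom and its trimethylsilylmethyl group, and it is now a carbon of the new alkene.

A bond's progress is the share made of its change in Wiberg bond order from end to end of the path; the energies, electronic, in the gas phase, at B3LYP-D3(BJ)/def2-SVP, count from the minimum at the reactant end of the path. The barrier comes to 31.8 kcal/mol, the reaction energy to -9.1 kcal/mol. The saddle point has C4-C9 at 2.10 Å (bond order 0.41). The breaking bond has come 58% of its way at the saddle point; the 632 steps of its class computed alike show a median of 59%, eight of ten between 56% and 63%: this step lies inside that span. Up to a reaction energy of -1.5 kcal/mol, their median, these steps make up the half with the lower reaction energies, with saddle points at a median of 58%; the other half at 60%: in this class the bonds have come less far at the saddle points of the steps with the lower reaction energies; this step is of the half with the lower reaction energies. Its class beside two others computed alike, in the order of their median reaction energies; each gives that median and the median of how far the bonds have come at the saddle points: 65 steps of the kind a loss of carbon dioxide from a dioxazolone to an isocyanate (the Lossen type): -46.0 kcal/mol, 45%; 43 steps of the kind a 4 pi electrocyclic ring closure of a pentadienyl cation: -19.5 kcal/mol, 29%; this step's own class, 632 steps: -1.5 kcal/mol, 59%. A next step of this step's class has 4 points to allow for around the class's median: eight of ten or more of its steps keep within that; less far the lower that next step's reaction energy.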